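In `Clc1ccc(/[N:6]=[CH:2]/[CH:5]=[N+:7]=[N-:4])cc1>>Clc1ccc(-[n:6]2[n:4][n:7][cH:5][cH:2]2)cc1`, a para-chlorophenyl group sits on the imine nitrogen N6, and one hydrogen sits on each of the carbons C2 and C5. The step drawn here, read from left to right, is a ring closure of an alpha-diazoimine to a 1,2,3-triazole. The imine carbon C2 is joined by a single bond to C5, and C5 carries the diazo group, whose inner nitrogen N7 bears a formal positive charge and whose terminal nitrogen N4 bears a formal negative charge. The open chain runs N6, C2, C5, N7, N4, with the imine nitrogen at one end and the terminal diazo nitrogen at the other. The one new sigma link is N6-N4, which forms between these two ends. N6-C2 and C5-N7 drop to single bonds, and C2-C5 rises to a double bond. The product is a five-membered ring of these same five atoms, each formally neutral; N6 now bears the aryl group, C2 and N4, and N4 is bonded to both N6 and N7. Geometries from B3LYP-D3(BJ)/def2-SVP; on them electronic energies in the gas phase, barriers from the reactant at its lowest located minimum. The barrier of this step: 7.5 kcal/mol at B3LYP-D3(BJ)/def2-SVP; 8.8 kcal/mol at B3LYP-D3(BJ)/def2-TZVP; the move, +1.3 kcal/mol. Over 80 steps of the class, computed alike, that change has a median of +1.0 kcal/mol; its middle eight tenths run from +0.5 kcal/mol to +1.3 kcal/mol: this step lies at the upper edge of that span. For a next step of this class computed alike: add the class's median to the barrier at B3LYP-D3(BJ)/def2-SVP and allow for 0.5 kcal/mol: in eight of ten or more of these steps the sum lay that near the barrier at B3LYP-D3(BJ)/def2-TZVP. This step itself: 7.5 kcal/mol at B3LYP-D3(BJ)/def2-SVP against 8.8 kcal/mol at B3LYP-D3(BJ)/def2-TZVP, 1.3 kcal/mol apart; with the median added 8.5 kcal/mol, 0.3 kcal/mol apart: within the allowance. This step belongs to the 80 steps counted.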